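Here is the problem as it is set. Methane adds to a three-atom dipole in one step: `C#C[CH-:4]/[NH+:8]=[N:5]\C.[CH4:6]>>C#C[CH2:4][NH:8][N:5](C)[CH3:6]`. How high is the barrier, and where between the two sides does the transition state stand? The convention for the answer: energies are given in electronic energy at B3LYP-D3/TZVP in the gas phase, unless something else is named, and a barrier is counted from the separate reactants, each as the data set optimised it on its own. The energies are the RGD1 data set's own, at B3LYP-D3/TZVP; the set assigned the saddle point to this reaction with a trained classifier and reports no path followed from it at a DFT level; bond orders and charges are ours, at B3LYP-D3(BJ)/def2-SVP on the data set's geometries.

We begin with what is drawn. The reactant `C#C[CH-:4]/[NH+:8]=[N:5]\C` carries a formal negative charge on C4 and a formal positive charge on N8, and N8 is drawn with a double bond to N5. An ethynyl group sits on C4 and a methyl group on N5. The partner is methane, `[CH4:6]`. In the product `C#C[CH2:4][NH:8][N:5](C)[CH3:6]` the formal charges are gone, C4 bears the former H6 and N5 bears the methyl carbon C6. So C4-H6 forms, C6-N5 forms and C6-H6 breaks. The reacting atoms C4, N8, N5, C6 and H6 make a ring of five at the saddle point.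

Now, what would we say with nothing but the whiteboard? The forecaster mistook C4 for the strongest base in the system, though the more basic end of this azomethine imine is the nitrogen N5. From that premise it reasoned that the saddle point should be dominated by proton-like delivery of H6 to C4, and that the bond from C6 to N5 should be long there and only beginning. On the barrier, the forecaster argued that methane offers a strong and nonpolar bond with no polarization to help. It thought that this cost and the loss of the dipole's conjugation should make the climb costly, and it expected the two new sigma bonds to leave the product below the reactants.

Let us look at the geometry. The calculation gives 1.29 Å for C4-H6 and 2.44 Å for C6-N5 and 1.54 Å for C6-H6 at the transition state. On the bond to hydrogen: the forecast of 1.40 Å for C4-H6 was 0.11 Å too long, which counts as a hit. On the bond to nitrogen: the forecast of 2.25 Å for C6-N5 was 0.19 Å too short.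

How far has each bond changed at the saddle point? A word on the measures we use: the charges are IAO charges and the bond orders are of Wiberg's kind, in the IAO basis, at B3LYP-D3(BJ)/def2-SVP on the data set's geometries. On the two forming bonds: C4-H6 has made 62% of its change in bond order at the transition state, and C6-N5 has made 40% of its change in bond order. The calculation puts it plainly: at the transition state, C4-H6 is further along than C6-N5. For the breaking bond, C6-H6 has made 62% of its change in bond order at the transition state. The methyl carbon is worth a look as well, and the calculation gives -0.55 e on C6 and 0.14 e on H6. The backbone of the dipole shows a C4-N8 bond order of 1.06 and an N5-N8 bond order of 1.32. For the position of the saddle point between the two sides we take the average: on average the three forming and breaking bonds stand at 55% of their change in bond order. The calculation's reading is that the transition state is central.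

That leaves the energies. For the climb the calculation gives a barrier in electronic energy at B3LYP-D3/TZVP in the gas phase (above the separate reactants, each as the data set optimised it on its own) that comes to 61.3 kcal/mol. On this number: the blind forecast of 43.0 kcal/mol for the barrier in electronic energy at B3LYP-D3/TZVP in the gas phase (above the separate reactants, each as the data set optimised it on its own) was 18.3 kcal/mol too low. For the balance of the two sides the calculation gives a -11.3 kcal/mol reaction energy in electronic energy at B3LYP-D3/TZVP in the gas phase (between the molecules of the two sides, each as the data set optimised it on its own). For the way back it gives a reverse barrier of 72.6 kcal/mol in electronic energy at B3LYP-D3/TZVP in the gas phase (above the product as the data set optimised it on its own).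

In short: a barrier of 61.3 kcal/mol in electronic energy at B3LYP-D3/TZVP in the gas phase (above the separate reactants, each as the data set optimised it on its own); a central transition state.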